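`C/[CH:2]=[CH:9]/[CH:1]=[CH2:8].O=C1C=C(F)C(=O)[CH:4]=[CH:6]1>>C[C@H:2]1[CH:9]=[CH:1][CH2:8][C@@H:4]2C(=O)C(F)=CC(=O)[C@H:6]12`

`Br/[CH:2]=[CH:9]/[CH:1]=[CH2:8].O=C1C=C(F)C(=O)[CH:4]=[CH:6]1>>O=C1C=C(F)C(=O)[C@@H:4]2[CH2:8][CH:1]=[CH:9][C@@H:2](Br)[C@H:6]12`

One class holds both reactions shown: taken from left to right as drawn, either one is a Diels-Alder reaction.

The methyl member and the bromo member share one partner on the left-hand side: a six-membered ring with two carbonyl groups, a fluorine atom and the double bond C4-C6. In each member the other molecule is a diene, an open chain running C2, C9, C1, C8, with double bonds C9-C2 and C8-C1 and a methylene end at C8. On the right-hand side of each reaction stands one molecule, with two rings that share C4-C6. Two bonds form in both reactions: C8-C4 and C2-C6. They close a new six-membered ring through C2, C9, C1, C8, C4 and C6. C4-C6 drops to a single bond, as do C8-C1 and C9-C2, and C1-C9 rises to a double bond. One group separates the members: a methyl group on C2 in the methyl member, a bromo group on C2 in the bromo member. On both sides that group stands directly on an atom whose bonds change. On the left-hand side C2 is an end of the diene, doubly bonded to C9; on the right-hand side it is a ring carbon bonded to C6 and C9.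

Neither kind of energy has structures of its own: structures and harmonic frequencies are those of B3LYP-D3(BJ)/def2-SVP; for both members the reaction energy is taken between the separate, relaxed molecules of the two sides, right-hand side less left-hand side; neither the level nor the medium changes: each number is a reaction energy at B3LYP-D3(BJ)/def2-SVP in the gas phase; which member has the lower, that is the more negative, reaction energy is said only for differences above 1.0 kcal/mol; each free energy is that of ideal gases at 1 atm and 298.15 K; a product that is one molecule has less free motion than the two reactants had, and only the free energy counts that loss of entropy.

For the reaction energy in electronic energy the calculation returns -41.7 kcal/mol for the methyl member and -45.4 kcal/mol for the bromo member; the bromo member's reaction energy is the lower of the two, by 3.7 kcal/mol.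

The reaction energies in free energy are -22.2 kcal/mol (the methyl member) and -26.3 kcal/mol (the bromo member); the two differ by 4.1 kcal/mol, with the bromo member the lower.

The difference, the bromo member's reaction energy less the methyl member's, is itself a reaction energy: that of a formal exchange, the bromo member's reaction run forwards and the methyl member's run backwards.

The shifts from electronic energy to free energy are +19.5 kcal/mol (the methyl member) and +19.1 kcal/mol (the bromo member); with its sign, the difference is -3.7 kcal/mol before and -4.1 kcal/mol after the change, 0.4 kcal/mol apart.

In this class, where 3,577 pairs of 3,821 reactions are counted, the median shift of a reaction energy is 18.9 kcal/mol in size, the median change of a difference 0.4 kcal/mol; eight in ten differences change by 0.8 kcal/mol or less; a lower member is named in electronic energy in 2,301 pairs; in free energy that member stays lower in 2,071, gives way in none, and the call is too close in 230; this pair was itself counted.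

Given a further pair from this class, the difference in electronic energy is kept as the estimate in free energy, with 0.8 kcal/mol either way covering eight cases out of ten; in 2,071 of the 2,301 ranked pairs the lower member stays the same; for a single reaction energy the median shift is 18.9 kcal/mol, two times the difference's 0.4 kcal/mol or more; the accuracy of the harmonic treatment is not what these counts test.

In this pair the difference changes by 0.4 kcal/mol, within the rule's 0.8 kcal/mol; in electronic energy as in free energy, the lower reaction energy belongs to the bromo member.

How often such an estimate holds was counted on some computed cases of the class; for further cases it may hold less often.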